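The bonds to be made and broken can be named from the labels of `CCC[C:3]1([C:8](=O)[N:1]=[N+:4]=[N-:6])CC1>>CCC[C:3]1([N:1]=[C:8]=O)CC1.[N:4]#[N:6]`: C3-N1 forms, while C3-C8 and N1-N4 break. C3 is a member of a three-membered ring and carries a propyl chain, and both stay on it in the drawn product. C8 is the carbonyl carbon, and in the reactant it holds the chain of N1, N4 and N6. On the right, C3 is bonded to N1, C8 stands between N1 and its oxygen, and C8-N1 is drawn as a double bond. N4 and N6 leave as `N#N`. So C3 moves from C8 to N1 while the chain gives up its two outer nitrogens. The step drawn here, read from left to right, is a Curtius rearrangement.

The saddle point and the minima on both sides were optimised at B3LYP-D3(BJ)/def2-SVP, and every other level here is a single point on those geometries. Two other levels are on hand, B3LYP/def2-SVP and B3LYP-D3(BJ)/6-31G(d). The first shares the basis set of the geometry's level and has no dispersion term; the second keeps the dispersion term and has another basis set. How high is the barrier to this shift of C3 at each of the three? How far does the number differ from level to level, and what separates the two sides of the step in energy?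

Barriers are counted from the reactant at its lowest located minimum; unless something else is named they are given in electronic energy, in the gas phase, at B3LYP-D3(BJ)/def2-SVP. On the structures of the optimisation, the calculation finds a barrier of 39.2 kcal/mol in electronic energy above the reactant at its lowest located minimum at B3LYP-D3(BJ)/def2-SVP in the gas phase. The first single point comes to a barrier of 39.0 kcal/mol in electronic energy above the reactant at its lowest located minimum at B3LYP/def2-SVP//B3LYP-D3(BJ)/def2-SVP in the gas phase. The second single point gives a barrier of 34.5 kcal/mol in electronic energy above the reactant at its lowest located minimum at B3LYP-D3(BJ)/6-31G(d)//B3LYP-D3(BJ)/def2-SVP in the gas phase.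

Now the right-hand side, `CCCC1(N=C=O)CC1` and `N#N` as separate molecules. The optimised structures yield a -41.7 kcal/mol reaction energy in electronic energy between the separate, relaxed molecules of the two sides at B3LYP-D3(BJ)/def2-SVP in the gas phase. The first single point comes to a -44.0 kcal/mol reaction energy in electronic energy between the separate, relaxed molecules of the two sides at B3LYP/def2-SVP//B3LYP-D3(BJ)/def2-SVP in the gas phase. The second single point gives a -42.0 kcal/mol reaction energy in electronic energy between the separate, relaxed molecules of the two sides at B3LYP-D3(BJ)/6-31G(d)//B3LYP-D3(BJ)/def2-SVP in the gas phase.

That leaves the size of each difference in the barrier, taken against the geometry's own level. What does the dispersion term contribute? At B3LYP-D3(BJ)/def2-SVP, in electronic energy, the D3(BJ) dispersion term moves the barrier, counted from the reactant at its lowest located minimum, by 0.2 kcal/mol, which counts as about the same. And the other basis set, with the dispersion term kept? Set against B3LYP-D3(BJ)/def2-SVP, B3LYP-D3(BJ)/6-31G(d)//B3LYP-D3(BJ)/def2-SVP lowers the barrier, counted from the reactant at its lowest located minimum, by 4.7 kcal/mol, both in electronic energy in the gas phase. Outside that comparison, ωB97M-V/def2-TZVP, which benchmarks usually find more accurate, gives this step a barrier of 30.7 kcal/mol and a reaction energy of -50.4 kcal/mol on the same geometries.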